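`COC(=O)[C:7]1=[C:6](c2ncco2)[O:5][C:10](=[O:2])[C:1]1=[O:3]`

I start with the drawing. The reactant holds a five-membered ring. C7 carries the ester group. C6 carries an oxazole ring and is bonded to O5. C10 and C1 are neighbouring carbonyl carbons, with O2 on C10 and O3 on C1.

Here is the step: `COC(=O)[C:7]1=[C:6](c2ncco2)[O:5][C:10](=[O:2])[C:1]1=[O:3]>>COC(=O)[C:7]([C:6](c1ncco1)=[O:5])=[C:1]=[O:3].[C-:10]#[O+:2]`. As drawn, from left to right, this step is a loss of carbon monoxide from a furan-2,3-dione to an alpha-oxoketene.

Now I read the bonds. O5-C10 breaks. C10-C1 breaks. C10 leaves with O2 as carbon monoxide, and C10-O2 rises to a triple bond. O5-C6 rises to a double bond. C7-C6 drops to a single bond. C1-C7 rises to a double bond. The oxazole ring and the ester group stay in the organic product.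

I take the saddle point and the minima on both sides as optimised at B3LYP-D3(BJ)/def2-SVP. Every other level is a single point on those geometries. So I have two open questions. How high is the barrier at each level? How far apart do the levels put it?

What follows is electronic energy at B3LYP-D3(BJ)/def2-SVP in the gas phase wherever nothing else is named, with each barrier counted from the reactant at its lowest located minimum. The geometry's own level gives a 27.4 kcal/mol barrier in electronic energy above the reactant at its lowest located minimum at B3LYP-D3(BJ)/def2-SVP in the gas phase. I keep the basis set and reach a 28.1 kcal/mol barrier in electronic energy above the reactant at its lowest located minimum at B3LYP/def2-SVP//B3LYP-D3(BJ)/def2-SVP in the gas phase. With the next basis set, I reach a 24.0 kcal/mol barrier in electronic energy above the reactant at its lowest located minimum at B3LYP-D3(BJ)/def2-TZVP//B3LYP-D3(BJ)/def2-SVP in the gas phase. Another functional, with its own basis set, yields a 25.4 kcal/mol barrier in electronic energy above the reactant at its lowest located minimum at M06-2X/6-311+G(d,p)//B3LYP-D3(BJ)/def2-SVP in the gas phase.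

Now the two ends of the path. I begin with a reaction energy in electronic energy between the separate, relaxed molecules of the two sides at B3LYP-D3(BJ)/def2-SVP in the gas phase that comes to 18.4 kcal/mol. Keeping the basis set, I get a reaction energy in electronic energy between the separate, relaxed molecules of the two sides at B3LYP/def2-SVP//B3LYP-D3(BJ)/def2-SVP in the gas phase that comes to 15.6 kcal/mol. The next basis set brings a reaction energy in electronic energy between the separate, relaxed molecules of the two sides at B3LYP-D3(BJ)/def2-TZVP//B3LYP-D3(BJ)/def2-SVP in the gas phase that comes to 11.7 kcal/mol. The other functional brings a reaction energy in electronic energy between the separate, relaxed molecules of the two sides at M06-2X/6-311+G(d,p)//B3LYP-D3(BJ)/def2-SVP in the gas phase that comes to 8.6 kcal/mol.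

Back to the barrier, and to the second question. I measure each level against the geometry's own, in the same order. To begin, in electronic energy in the gas phase, the change from B3LYP-D3(BJ)/def2-SVP to B3LYP/def2-SVP//B3LYP-D3(BJ)/def2-SVP moves the barrier, counted from the reactant at its lowest located minimum, by 0.7 kcal/mol, which counts as about the same. Then, in electronic energy in the gas phase, the change from B3LYP-D3(BJ)/def2-SVP to B3LYP-D3(BJ)/def2-TZVP//B3LYP-D3(BJ)/def2-SVP lowers the barrier, counted from the reactant at its lowest located minimum, by 3.4 kcal/mol. Finally, in electronic energy in the gas phase, the change from B3LYP-D3(BJ)/def2-SVP to M06-2X/6-311+G(d,p)//B3LYP-D3(BJ)/def2-SVP lowers the barrier, counted from the reactant at its lowest located minimum, by 2.1 kcal/mol.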